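In `C/[N:4]=[C:7](\c1cccc(Cl)c1)[O:3][C:9](C)=O>>C[N:4]([C:7](c1cccc(Cl)c1)=[O:3])[C:9](C)=O`, N4-C9 has to be made and O3-C9 has to be broken. The step drawn here, read from left to right, is a Mumm rearrangement.

The molecule on the left is `C/[N:4]=[C:7](/[O:3][C:9](C)=O)c1cccc(Cl)c1`. In it, O3 bridges C7 and C9, and C7 is double-bonded to N4. C7 also carries a chlorophenyl ring, with the chlorine meta to the ring carbon bonded to C7. N4 carries a methyl group. C9 is the carbonyl carbon of an acetyl group, with its own doubly bonded oxygen and a methyl group.

The molecule on the right is `C[C:9](=O)[N:4](C)[C:7](=[O:3])c1cccc(Cl)c1`, an imide. In it, N4 stands between two carbonyl carbons: C7 of a meta-chlorobenzoyl group and C9 of the acetyl group. N4 is bonded to two carbons on the left and to three on the right. O3 is bonded to two carbons on the left and to C7 alone on the right, where it is the carbonyl oxygen of the benzoyl group.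

C7-N4 drops to a single bond, and C7-O3 rises to a double bond. The acetyl group is bonded through C9 to O3 on the left and to N4 on the right. Each side is one molecule, and the two molecules have the same atoms.

A reaction energy here is the product side's energy less the reactant side's, taken between the reactant and the product, each at its lowest located minimum; everything here is at B3LYP-D3(BJ)/def2-SVP in the gas phase, the geometries and harmonic frequencies too; the class is one in which one molecule becomes another; 298.15 K, every species an ideal gas at 1 atm. This step's reaction energy is -18.6 kcal/mol in electronic energy and -16.7 kcal/mol in free energy: a correction of +1.9 kcal/mol. +1.2 kcal/mol is the entropy term by itself: with the count of molecules unchanged, translation carries over and rotation nearly so; beside the entropy term stands +0.7 kcal/mol of zero-point energy and thermal enthalpy. Over 14,077 computed steps of every class in which one molecule becomes another (up to 26 non-hydrogen atoms), the median correction is 0.0 kcal/mol, four in five from -1.7 kcal/mol to +2.8 kcal/mol; so a step of no known class is estimated by its electronic reaction energy unchanged, with 2.8 kcal/mol as the margin. The 147 steps counted for this class have their median correction at +1.7 kcal/mol, and four in five of the corrections lie between +1.0 kcal/mol and +2.3 kcal/mol; the step told here stands inside that range. The reaction energy in free energy of a further step of this class is estimated by its electronic reaction energy plus 1.7 kcal/mol, the margin being 0.7 kcal/mol, as far as that range reaches from the median; it is the correction's spread that the margin measures: how accurate the reaction energy is at this level is another matter. Here the rule by the count of molecules leaves -18.6 kcal/mol as it stands, and the calculation gives -16.7 kcal/mol: a gap of 1.9 kcal/mol, inside that rule's margin of 2.8 kcal/mol. The class's rule, worked likewise: -18.6 kcal/mol plus 1.7 kcal/mol gives -16.9 kcal/mol, 0.2 kcal/mol from the computed -16.7 kcal/mol, inside the class's margin of 0.7 kcal/mol; of the two the class's rule lands nearer.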